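Let me write the step down: `CC[C:5]#[N+:6][CH2-:3].C=[C:9]=[CH2:1]>>C=[C:9]1[C:5](CC)=[N:6][CH2:3][CH2:1]1`.

Two bonds have to be made, C5-C9 and C3-C1. Nothing is drawn as broken outright. C9-C1 drops to a single bond, and C5-N6 drops from a triple to a double bond. C9 keeps its double bond to the terminal methylene carbon, which ends up outside the ring. The ethyl group stays on C5. Counting round C9, C5, N6, C3 and C1, I get a five-membered ring in the product. The step drawn here, read from left to right, is a 1,3-dipolar cycloaddition of a nitrile ylide to an alkene.

I work from one set of structures: the saddle point and the minima on both sides, optimised at B3LYP-D3(BJ)/def2-SVP. Every other level here is a single point on those structures. Two things are open. What does each of the other levels do to the barrier? How high is the barrier at each of them? The level is B3LYP-D3(BJ)/def2-SVP in the gas phase, the energies are given in electronic energy and a barrier is counted from the separated molecules, unless something else is named.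

I take the shifts one at a time, and I start with the dispersion term. At B3LYP-D3(BJ)/def2-SVP, in electronic energy, the D3(BJ) dispersion term lowers the barrier, counted from the separated molecules, by 5.4 kcal/mol. Now I change the basis set alone. Set against B3LYP-D3(BJ)/def2-SVP, B3LYP-D3(BJ)/6-31G(d)//B3LYP-D3(BJ)/def2-SVP moves the barrier, counted from the separated molecules, by 0.9 kcal/mol: the two values count as about the same; both barriers are in electronic energy in the gas phase. Next comes a level that differs in both functional and basis set. Set against B3LYP-D3(BJ)/def2-SVP, M06-2X/def2-TZVP//B3LYP-D3(BJ)/def2-SVP raises the barrier, counted from the separated molecules, by 3.0 kcal/mol; both barriers are in electronic energy in the gas phase. The final swap touches the functional alone. Set against B3LYP-D3(BJ)/def2-SVP, PBE0-D3(BJ)/def2-SVP//B3LYP-D3(BJ)/def2-SVP moves the barrier, counted from the separated molecules, by 0.8 kcal/mol: the two values count as about the same; both barriers are in electronic energy in the gas phase.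

That is the shifts done. I turn to the barriers themselves, in the same order of levels, with the geometry's own level at the head. One set of structures, the saddle point and the minima on both sides as optimised at B3LYP-D3(BJ)/def2-SVP, gives a barrier in electronic energy above the separated molecules in the gas phase of 5.0 kcal/mol at B3LYP-D3(BJ)/def2-SVP, 10.4 kcal/mol at B3LYP/def2-SVP, 4.1 kcal/mol at B3LYP-D3(BJ)/6-31G(d), 8.0 kcal/mol at M06-2X/def2-TZVP and 4.2 kcal/mol at PBE0-D3(BJ)/def2-SVP.

One question remains. What does each level give for the whole step, from the separated reactants to the product? I keep the same order. I begin with a reaction energy of -85.9 kcal/mol at B3LYP-D3(BJ)/def2-SVP in the gas phase, in electronic energy, between the separate, relaxed molecules of the two sides. Then comes a reaction energy of -79.8 kcal/mol at B3LYP/def2-SVP//B3LYP-D3(BJ)/def2-SVP in the gas phase, in electronic energy, between the separate, relaxed molecules of the two sides. Next stands a reaction energy of -89.0 kcal/mol at B3LYP-D3(BJ)/6-31G(d)//B3LYP-D3(BJ)/def2-SVP in the gas phase, in electronic energy, between the separate, relaxed molecules of the two sides. I then note a reaction energy of -86.9 kcal/mol at M06-2X/def2-TZVP//B3LYP-D3(BJ)/def2-SVP in the gas phase, in electronic energy, between the separate, relaxed molecules of the two sides. I close with a reaction energy of -95.8 kcal/mol at PBE0-D3(BJ)/def2-SVP//B3LYP-D3(BJ)/def2-SVP in the gas phase, in electronic energy, between the separate, relaxed molecules of the two sides.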